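`Cl[C:7]#[N+:8][O-:9].C1C[C:1](=[O:2])C1`

Which bonds have to be made, and which have to give up bond order, between C7, N8, O9, C1 and O2 in `Cl[C:7]#[N+:8][O-:9].C1C[C:1](=[O:2])C1>>Cl[C:7]1=[N:8][O:9][C:1]2(CCC2)[O:2]1`, and what stands on each side of the step?

The step drawn here, read from left to right, is a 1,3-dipolar cycloaddition of a nitrile oxide to a carbonyl group.

C7-O2 and O9-C1 are the two bonds to be made, and no bond breaks. C7-N8 drops to a double bond, and O2-C1 drops to a single bond. Two molecules stand on the left. One, `[O-:9][N+:8]#[C:7]Cl`, is a nitrile oxide. In it, C7 carries chlorine and a triple bond to N8, N8 bears the positive formal charge, and O9, bonded to N8, bears the negative one. The other, `[O:2]=[C:1]1CCC1`, is cyclobutanone. Its carbonyl carbon C1 is double-bonded to O2 and bonded to two methylene carbons in a ring of four carbon atoms. One uncharged molecule, `Cl[C:7]1=[N:8][O:9][C:1]2(CCC2)[O:2]1`, stands on the right, with a new ring of five atoms: C7, N8, O9, C1 and O2. C1 belongs to this ring and to the ring of four carbon atoms, a spiro junction.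

Only the level of the energy changes: the geometries are those of B3LYP-D3(BJ)/def2-SVP; by reaction energy is meant the difference between the separate, relaxed molecules of the two sides; electronic energies in the gas phase are used throughout. From B3LYP/def2-SVP to B3LYP-D3(BJ)/def2-SVP this step's reaction energy goes from -34.0 kcal/mol to -38.6 kcal/mol: a shift of -4.6 kcal/mol. In this class, with 73 steps counted, the shift has its median at -5.1 kcal/mol; -5.7 kcal/mol to -4.2 kcal/mol holds eight of ten; this step, one of those counted, lies inside that span. For a further step of this class, the reaction energy at B3LYP-D3(BJ)/def2-SVP is estimated as the one at B3LYP/def2-SVP less 5.1 kcal/mol, give or take 0.9 kcal/mol (how far the span above reaches from its median); that margin is on the change of level alone. This step by the rule: -34.0 kcal/mol less 5.1 kcal/mol comes to -39.1 kcal/mol, where B3LYP-D3(BJ)/def2-SVP gives -38.6 kcal/mol, a gap of 0.5 kcal/mol, inside the margin. B3LYP-D3(BJ)/def2-SVP puts this step's reaction energy too high: on the same geometries ωB97M-V/def2-TZVP gives -46.7 kcal/mol.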